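How high is the barrier in `COC(=O)[N:7]=[N+:5]=[N-:4].FC[C:3]#[CH:6]>>COC(=O)[n:7]1[n:5][n:4][c:3](CF)[cH:6]1`, and what does its transition state look like?

On seeing these structures, the forecaster thought that the ester group on N7 would pull electron density out of the azide. Let us keep that thought in hand and read the drawing slowly, as anyone can with a pencil. On the left stand two molecules. In the first, a chain of three nitrogens runs N7, N5, N4, and the ester group hangs on N7 at one end of that chain. In the second, a triple bond joins C3 and C6; C3 carries the fluoromethyl group, and C6 is the terminal carbon with its hydrogen. On the right stands one molecule, built around a five-membered ring. Two bonds form, N7-C6 and N4-C3. The ester group stays on N7, and the fluoromethyl group stays on C3.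

The step drawn here, read from left to right, is a 1,3-dipolar cycloaddition of an azide to an alkyne. Partner A is `COC(=O)[N:7]=[N+:5]=[N-:4]`, which bears N4, N5 and N7, and partner B is `[CH:6]#[C:3]CF`, which bears C3 and C6.

Now follow the forecaster toward a barrier. The forecaster reasoned that the linear azide would have to bend before the new bonds gained much strength. It reasoned that the alkyne would have to distort toward the shape of the ring as well. The forecaster judged that the ester group would ease this climb only slightly. The forecaster expected a further cost in free energy from bringing two molecules together.

Next comes the question of where on the path the saddle point should lie. The forecaster expected two pi bonds to give way to two sigma bonds with a strong release of energy. The forecaster concluded that the transition state should be early and that both forming bonds should still be long. The forecaster reasoned that C6 should be the nucleophilic end of the alkyne. It reasoned, mistakenly, that the ester group should make N7 the more electron-poor nitrogen; in an azide the substituted nitrogen is the nucleophilic end, and the terminal nitrogen, here N4, is the electrophilic one. The forecaster concluded that N7-C6 should be the shorter forming bond and that N4-C3 should be the longer one.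

So, what does the saddle point look like in the calculation? Begin with the bond from N7 to the terminal carbon, where the optimised structure has N7-C6 at 2.18 Å at the transition state. The forecast of 2.15 Å for N7-C6 turned out 0.03 Å too short, which counts as a hit. Now take the bond at the other end of the azide chain, which shows N4-C3 at 2.19 Å. The forecast of 2.30 Å for N4-C3 turned out 0.11 Å too long, which counts as a hit. Side by side, N7-C6 at the transition state, 2.18 Å, and N4-C3, 2.19 Å, are about the same. At the end of the path the closed ring has N7-C6 at 1.37 Å at the product end of the path and N4-C3 at 1.37 Å.

Lengths leave one question open: how much bonding is there at the saddle point? By bond order is meant the Wiberg bond order in the IAO basis, by charge the IAO charge, at B3LYP-D3(BJ)/def2-SVP. The two new contacts carry an N7-C6 bond order of 0.27 at the transition state and an N4-C3 bond order of 0.29. The two forming bonds have made 23% of their change in bond order on average. The blind forecast that the transition state would be early holds: the saddle point is early. Looking at the pair once more, N7-C6 and N4-C3 are about equally far along at the transition state, with a synchronicity of 0.99 at the transition state. The bonds inside the partners stand at an N5-N4 bond order of 2.18 at the transition state and a C6-C3 bond order of 2.53. The mode that carries the system over the saddle point has a single imaginary frequency of 351i cm-1, and of the stretching of the two forming bonds in the imaginary mode, N7-C6 makes up 32%. As for the path as a whole, the path runs in one stage.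

What about the electrons? Among the frontier orbitals of the separated molecules, the gap from the HOMO of partner A to the LUMO of partner B at B3LYP-D3(BJ)/def2-SVP, 8.2 eV, is larger than the gap from the HOMO of partner B to the LUMO of partner A at B3LYP-D3(BJ)/def2-SVP, 6.3 eV. On the matter of charge, partner A has taken up 0.05 e of charge at the transition state, and partner B has given up 0.05 e of charge at the transition state.

That leaves the energies, and here the ground must be fixed with care: energies are given in free energy (harmonic, 1 atm) at ωB97M-V/def2-TZVP//B3LYP-D3(BJ)/def2-SVP in the gas phase and a barrier is counted from the separated molecules, unless something else is named. The cost of reshaping the two molecules is the natural place to begin, and the electronic distortion energy of partner A at B3LYP-D3(BJ)/def2-SVP in the gas phase, 19.4 kcal/mol, is larger than that of partner B, 6.2 kcal/mol. Bringing in the attraction between them, the 19.4 kcal/mol of electronic energy to distort partner A, the 6.2 kcal/mol of electronic energy to distort partner B and the electronic interaction energy of -13.4 kcal/mol between them add up to the barrier of 12.2 kcal/mol in electronic energy above the separated molecules at B3LYP-D3(BJ)/def2-SVP in the gas phase. Across the whole step the calculation gives a -51.6 kcal/mol reaction energy in free energy (harmonic, 1 atm) between the separate, relaxed molecules of the two sides at ωB97M-V/def2-TZVP//B3LYP-D3(BJ)/def2-SVP in the gas phase. On the way to that ring the two molecules face a barrier that comes to 31.1 kcal/mol in free energy (harmonic, 1 atm) above the separated molecules at ωB97M-V/def2-TZVP//B3LYP-D3(BJ)/def2-SVP in the gas phase. The blind forecast of 26.0 kcal/mol for the barrier in free energy (harmonic, 1 atm) above the separated molecules at ωB97M-V/def2-TZVP//B3LYP-D3(BJ)/def2-SVP in the gas phase turned out 5.1 kcal/mol too low.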